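Two bonds have to be made in `C/[CH:3]=[N+:5](/C)[O-:9].COC[C:4](C(F)F)=[O:2]>>COC[C@:4]1(C(F)F)[O:9][N:5](C)[C@H:3](C)[O:2]1`: C3-O2 and O9-C4. Two drawn double bonds give way in the same step: C3-N5 drops to a single bond, and O2-C4 drops to a single bond. The step drawn here, read from left to right, is a 1,3-dipolar cycloaddition of a nitrone to a carbonyl group.

Look at what each molecule brings. In the nitrone, C3 carries a methyl group and a hydrogen and is double-bonded to N5. N5 carries the positive charge, a second methyl group and O9, and O9 carries the negative charge. In the other molecule, C4 is double-bonded to O2 and carries a methoxymethyl group and a difluoromethyl group. Each new bond joins an end of the nitrone to an end of the carbonyl group: O2 goes to C3, and O9 goes to C4. O2 starts as a carbonyl oxygen and ends as a ring oxygen bonded to both C3 and C4, while O9 ends bonded to both N5 and C4. Read round the new ring as drawn and you meet C4, O9, N5, C3, O2 and then C4 again. The drawn product has a ring of five atoms, with two oxygens and one nitrogen in it. C3 and C4 are both drawn as stereocentres in the product, and the substituents are carried through unchanged.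

For the energies below, unless something else is named, an energy here is an electronic energy at B3LYP-D3(BJ)/def2-SVP in the gas phase and a barrier is counted from the complex of the two partners. For the bonds, the bond orders are of Wiberg's kind, in the IAO basis.

Now walk the path, with the eye on C3-O2 and O9-C4: once 2% of the stretch of the path in which the bonds change lies behind, the electronic energy at B3LYP-D3(BJ)/def2-SVP in the gas phase has come to 1.8 kcal/mol above the complex of the two partners; C3-O2 measures 2.66 Å (bond order 0.04), O9-C4 measures 2.20 Å (0.17).

Where does the transition state lie? The transition state is reached at 59% of the stretch of the path in which the bonds change. How high is it? The calculation gives an 11.8 kcal/mol barrier at B3LYP-D3(BJ)/def2-SVP in the gas phase, in electronic energy, above the complex of the two partners. Right beside it stands a 10.5 kcal/mol barrier at ωB97M-V/def2-TZVP//B3LYP-D3(BJ)/def2-SVP in the gas phase, in electronic energy, above the complex of the two partners.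

In the calculation this transition state has the exo shape, with the methoxymethyl group on C4 pointing away from N5, the dipole's middle atom. Is it early, central or late? Early or late is judged here by the bond orders: on average the two forming bonds have come 45% of their way at the transition state (early under 40%, late over 60%), which makes it central; the place on the way, in per cent of the stretch, is a second measure. Along the path the bonds change in one stage.

Look again at C3-O2 and O9-C4: once 99% of the stretch of the path in which the bonds change lies behind, the electronic energy at B3LYP-D3(BJ)/def2-SVP in the gas phase has come to 5.1 kcal/mol below the complex of the two partners; C3-O2 measures 1.52 Å (bond order 0.84), O9-C4 measures 1.46 Å (0.90). At 99% of that stretch the path is not yet at its end: the energy there lies 3.8 kcal/mol above the minimum at the product end of the path. The whole step comes to a -8.9 kcal/mol reaction energy at B3LYP-D3(BJ)/def2-SVP in the gas phase, in electronic energy, between the minima at the two ends of the path.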